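Let's begin with what the forecaster could see and what it could not. It had the structures in front of it, the bonds that change, the level, the medium and the question asked. It had no number of the calculation. So put yourself in the same seat, with this reaction on the board: `C[C:8]#[C:3]C.C[BH:9]C>>C/[C:8](=[CH:3]\C)[B:9](C)C`.

As drawn, from left to right, this step is a hydroboration of an alkyne by a free monomeric borane, boron and hydrogen adding to one side over four centres.

Partner A is `C[C:8]#[C:3]C`, which bears C3 and C8, and partner B is `C[BH:9]C`, which bears H9 and B9.

What can you read off the drawing? C3 and C8 share a triple bond and each carries one methyl group, so the two ends of that bond look alike. Boron in partner B has three neighbours: two methyl carbons and H9. Two bonds form and one breaks: C8-B9 forms, C3-H9 forms and B9-H9 breaks. In the product C8 carries B9 and C3 carries the former H9, and C8-C3 is drawn double.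

Now, what did the forecaster make of all this? The forecaster reasoned that the electrophilic boron with its empty p orbital would engage the pi system first. It expected the boron-carbon bond to be on its way to forming at the transition state, while B9-H9 would still be a stretched bond. The forecaster guessed one distance for C8-B9 and another for B9-H9 to suit this picture. The forecaster reasoned that a strongly exothermic step with a geometry close to the pi complex would have an early transition state. It expected the barrier from the separated molecules to be positive.

Let's turn to the calculation, and begin with the energies, since you will want to know how high the climb is. Barriers are counted from the separated molecules; unless something else is named they are given in electronic energy, in the gas phase, at ωB97M-V/def2-TZVP//B3LYP-D3(BJ)/def2-SVP. The whole step comes out with a reaction energy in electronic energy between the separate, relaxed molecules of the two sides at ωB97M-V/def2-TZVP//B3LYP-D3(BJ)/def2-SVP in the gas phase that comes to -44.5 kcal/mol. What about the climb itself? One figure for it is a barrier of 6.4 kcal/mol in electronic energy above the complex of the two partners at ωB97M-V/def2-TZVP//B3LYP-D3(BJ)/def2-SVP in the gas phase. A second figure, from a different level, is a barrier of 6.9 kcal/mol in electronic energy above the separated molecules at B3LYP/6-31G(d)//B3LYP-D3(BJ)/def2-SVP in the gas phase. The calculation gives, as the last of the three, a barrier of 0.9 kcal/mol in electronic energy above the separated molecules at ωB97M-V/def2-TZVP//B3LYP-D3(BJ)/def2-SVP in the gas phase. The blind forecast of 6.0 kcal/mol for the barrier in electronic energy above the separated molecules at ωB97M-V/def2-TZVP//B3LYP-D3(BJ)/def2-SVP in the gas phase came out 5.1 kcal/mol too high.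

What does the path look like between the two ends? The path has a single stage. And what does reaching the top ask of each molecule? Partner A needs 10.4 kcal/mol of electronic energy to distort partner A into its transition-state shape at B3LYP-D3(BJ)/def2-SVP in the gas phase. Partner B needs 22.0 kcal/mol of electronic energy to distort partner B into its transition-state shape at B3LYP-D3(BJ)/def2-SVP in the gas phase. Set against these stands an electronic interaction energy of -32.8 kcal/mol between the two distorted partners at the transition state at B3LYP-D3(BJ)/def2-SVP in the gas phase.

Now look at the geometry, one bond at a time. Where does boron end up? The optimised product has a C8-B9 distance of 1.57 Å at the product end of the path. Walk back along the path and you meet a C8-B9 distance of 1.73 Å at the transition state. The forecast of 1.75 Å for C8-B9 came out 0.02 Å too long, which counts as a hit.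

And what about the bond that breaks? You start from a B9-H9 distance of 1.21 Å at the reactant end of the path, and then you meet a B9-H9 distance of 1.26 Å at the transition state. The forecast of 1.35 Å for B9-H9 came out 0.09 Å too long, which counts as a hit.

That leaves the hydrogen's new partner on carbon. Here you find a C3-H9 distance of 1.74 Å, set beside a C3-H9 distance of 1.10 Å at the product end of the path.

Distances alone give you only part of the story, so how far have the bonds come? Bond orders are Wiberg bond orders in the IAO basis and charges are IAO charges, at B3LYP-D3(BJ)/def2-SVP. At the top of the climb you can read C8-B9 with a bond order of 0.60 at the transition state, B9-H9 with a bond order of 0.71 and C3-H9 with a bond order of 0.16. The old triple bond appears as C8-C3 with a bond order of 2.16. Now turn those orders into progress along each bond. C8-B9 has made 54% of its change in bond order. B9-H9 has made 26% of its change in bond order. C3-H9 has made 17% of its change in bond order. C8-B9 is further along than B9-H9 at the transition state, and C8-B9 is further along than C3-H9 at the transition state. On average the three forming and breaking bonds stand at 32% of their change in bond order at the transition state.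

The blind forecast that the transition state would be early holds: the transition state is early.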